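Look at the board with me: `O[C@@H]1[C@@H]2[O:6][CH2:5][C@H:10]12>>O[C@@H]1[C@H]([O+:6]=[CH-:5])[CH2:10]1`, and next to it `CC([N:7]=O)=[C:8]([NH2:2])[NH2:12]>>CC([N:7]([O-])[NH2:2])=[C:8]=[NH2+:12]`. We call them the first reaction and the second reaction, in the order drawn. Each arrow has one molecule on its left and one on its right, and you can follow every labelled atom across.

Start with the first reaction. What goes in is `O[C@@H]1[C@@H]2[O:6][CH2:5][C@H:10]12`, a small bicyclic alcohol. A three-membered carbon ring and a four-membered ring holding one oxygen share an edge. One carbon of the three-membered ring bears the hydroxyl group, and that carbon stays out of the changes. The shared edge runs from C10 to the carbon that holds O6. O6 is bonded to C5, a methylene carbon, and C5 is bonded to C10. H5 is one of the two hydrogens on C5. Now read the right-hand side. C10-C5 breaks, and with it the oxygen-holding ring opens. C5-H5 breaks and C10-H5 forms. H5 passes from C5 to C10. C5-O6 rises to a double bond. What is new on the right? The product is `O[C@@H]1[C@H]([O+:6]=[CH-:5])[CH2:10]1`: the three-membered ring is still there, the hydroxyl group is still there, C10 has become a methylene carbon, and O6 hangs on the ring carrying a one-carbon end. That end is the new thing: O6 is drawn with a positive formal charge, C5 with a negative one, and C5 keeps a single hydrogen. At the saddle point three of the four named atoms form a ring, and one bond that changes lies outside it.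

Each barrier is counted from the minimum at the reactant end of the path; all stand at ωB97M-V/def2-TZVP on geometries from B3LYP-D3(BJ)/def2-SVP in the gas phase. A frequency calculation at B3LYP-D3(BJ)/def2-SVP gives the zero-point and thermal terms; the temperature is 298.15 K. From electronic energy to free energy, the first reaction's barrier in kcal/mol reads 85.5 (electronic energy), 81.0 (zero-point energy added), 81.2 (enthalpy), 80.9 (free energy, harmonic, 1 atm), 80.9 (free energy, low modes after Grimme, 1 M).

Turn now to the second reaction. What goes in is `CC([N:7]=O)=[C:8]([NH2:2])[NH2:12]`, an open chain. A carbon-carbon double bond stands at its centre. One end of it bears a methyl group and a nitroso group, whose nitrogen is N7. The other end is C8, and C8 bears two amino groups, N2 and N12. On the right-hand side C8-N2 breaks and N2-N7 forms. The amino group of N2 moves whole, with both of its hydrogens, from C8 to N7. C8-N12 rises to a double bond. The product is `CC([N:7]([O-])[NH2:2])=[C:8]=[NH2+:12]`. N7 now holds three partners: the carbon it had, the oxygen, and N2. The oxygen on N7 is drawn with a single bond and a negative formal charge. C8 is left with two double bonds, one to carbon and one to N12, and N12 carries the positive formal charge. All seven bonds to hydrogen, three in the methyl group and four in the amino groups, appear unchanged on both sides of the arrow.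

For the second reaction, in kcal/mol: 82.9 in electronic energy, 81.3 with zero-point energy, 81.2 as an enthalpy, 81.2 as a free energy (harmonic, 1 atm), 81.4 as a free energy (low modes after Grimme, 1 M). A move of the standard state from 1 atm to 1 M changes neither free-energy barrier: one species goes in and one saddle point comes out in each reaction. What is left of the last step once the standard state is set aside, 0.0 in the first reaction and +0.2 kcal/mol in the second, is the low modes' treatment after Grimme.

Set the two drawings next to each other: in the first reaction a hydrogen is among the atoms whose bonds form or break, in the second reaction none is; both start from one molecule and end as one. You can read several likenesses off the board. In each case a group leaves one atom and lands on an atom close by, a neighbouring bond to a heteroatom goes from single to double, and the product is drawn with one positive and one negative formal charge that are absent from the starting molecule. Much else differs. The first reaction starts from two fused rings and opens one of them; the second reaction has an open chain throughout. The first reaction's travelling group is a lone hydrogen atom going from carbon to carbon; the second reaction's is an amino group going from carbon to nitrogen. The first reaction breaks two bonds and forms one; the second reaction breaks one and forms one. The heteroatoms differ too: two oxygens in the first molecule, three nitrogens and an oxygen in the second.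

For the ring opening and the amino shift side by side, the first reaction's barrier is the higher by 2.6 kcal/mol in electronic energy; in free energy (low modes after Grimme, 1 M) no more than 1.0 kcal/mol lies between the two. With the hydrogen shift on one side and the amino shift on the other, zero-point energy shifts the first reaction's barrier by -4.5 and the second reaction's by -1.6 kcal/mol; 2.9 kcal/mol lies between the two steps, and the lower one is the first reaction's. Go through the starting drawings and tick off every bond to hydrogen: above 2,500 cm-1 the first reaction has six modes in the reactant and five at the saddle point, the second seven and seven; in both the first count equals the number of bonds to hydrogen atoms. One hydrogen changes partners in the ring opening, and in the calculation the modes above 2,500 cm-1 move the first reaction's barrier by -4.7 and the second's by -0.4 kcal/mol: the first reaction's part is the lower by 4.3 kcal/mol; all other modes together move the first's by +0.2 and the second's by -1.2 kcal/mol. Between a hydrogen shift and an amino shift, the zero-point step is the lower where a hydrogen is among the atoms whose bonds form or break, as in 79 of 100 pairs of this kind. The modes above 2,500 cm-1 are the stretches of the bonds to hydrogen; in the first reaction the hydrogen whose bond breaks has no such stretch at the saddle point, and that stretch's zero-point energy comes off the barrier. Place the ring-opening hydrogen shift beside its relatives: among the 830 reactions from one molecule, where a hydrogen goes from carbon to carbon, the zero-point step has a median of -3.7 and its first and last tenth at -5.2 and -2.7 kcal/mol: the first reaction's, -4.5 kcal/mol, lies between these two tenths. And the amino shift? The second reaction's zero-point step, -1.6 kcal/mol, lies between the first and the last tenth of the 5,257 reactions from one molecule with no hydrogen among the atoms whose bonds form or break: median -1.9, first and last tenth -3.3 and -0.8 kcal/mol.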